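Question: in the step `Cc1ccc([C:4]#[N+:1][CH-:8][C:7](C)=[CH2:9])cc1>>Cc1ccc([C:4]2=[N:1][CH:8]=[C:7](C)[CH2:9]2)cc1`, which bonds change, and how far does its barrier depend on the kind of calculation behind it?

In `[CH2:9]=[C:7](C)[CH-:8][N+:1]#[C:4]c1ccc(C)cc1`, C4 carries a para-tolyl group and stands at one end of an open chain; a triple bond joins it to N1, which bears the formal positive charge. N1 is bonded to C8, a carbon with one hydrogen and the formal negative charge. Next to C8 stands C7, which carries a methyl group and is joined by a double bond to C9, the methylene end of the chain. As drawn, from left to right, this step is a 1,5-electrocyclisation of a C-vinyl nitrile ylide.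

The chain closes between its two ends: C4-C9 forms, the one new bond of the step. C7-C9 drops to a single bond, and C8-C7 rises to a double bond. C4-N1, drawn triple in the reactant, is drawn double in the product. The product `C[C:7]1=[CH:8][N:1]=[C:4](c2ccc(C)cc2)[CH2:9]1` holds a new five-membered ring and no formal charge on any atom; C4 now bears the tolyl group, N1 and C9, and C9 is a methylene carbon joined to C4 and C7.

Geometries from B3LYP-D3(BJ)/def2-SVP; on them electronic energies in the gas phase, barriers from the reactant at its lowest located minimum. This step's barrier reads 12.8 kcal/mol at B3LYP-D3(BJ)/def2-SVP and 10.6 kcal/mol at ωB97M-V/def2-TZVP, a move by -2.2 kcal/mol. The moves of 145 steps computed alike in its class have the median -2.7 kcal/mol; between -3.6 kcal/mol and -2.0 kcal/mol fall eight of ten moves: this step lies inside that span. For a next step of this class computed alike, add the class's median to its barrier at B3LYP-D3(BJ)/def2-SVP and allow 0.9 kcal/mol either way for the barrier at ωB97M-V/def2-TZVP: of the steps counted, eight of ten or more bear that out. Before anything is added, this step's two barriers stand 2.2 kcal/mol apart; the sum comes to 10.1 kcal/mol with the median, 0.5 kcal/mol away: within the allowance. This step belongs to the 145 steps counted.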